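How close can a forecast made from the structures alone come on this step?

Let us begin with what the forecaster could see, and what not. The forecaster could see the structures, the bonds that change, the level and the medium; it could see no number of the calculation. The reaction as drawn is `CC[C@H]1[C@H]([N+](=O)[O-])[C@H:3]2[CH:4]=[N:1][C@@H:6]1[N:9]=[N:7]2>>CC[C@H]1[C@H]([N+](=O)[O-])[CH:3]=[CH:4][N:1]=[CH:6]1.[N:7]#[N:9]`.

The step drawn here, read from left to right, is a retro-Diels-Alder loss of dinitrogen from the bridged adduct of an azine and an alkene or allene.

Now read the drawing slowly. In the reactant, N7 and N9 are joined by a double bond and bridge C3 and C6. C4 and N1 are also joined by a double bond, and they link the same two carbons on one side. On the other side lie two saturated carbons: the one with the nitro group is bonded to C3, and the one with the ethyl group is bonded to C6. The two bonds that break are C3-N7 and N9-C6. N7 and N9 leave as dinitrogen. In the ring left behind, C3-C4 rises to a double bond, C6-N1 rises to a double bond and N1-C4 drops to a single bond.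

From there the forecaster reasoned toward numbers. It reasoned that the new triple bond in dinitrogen would far outweigh the two carbon-nitrogen bonds that are lost. It thought that so strong a driving force should bring an early transition state. The two breaking bonds should be stretched beyond a normal single bond at that point. The forecaster argued that N1 could take up the polarization from stretching N9-C6 by forming its new double bond to C6. It argued that the nitro group would make the double bond at C3 less willing to form early. It therefore expected C3-N7 to stay a little shorter than N9-C6. The forecaster judged that the barrier would come from the balance of the driving force against the cost of stretching two bonds at once.

Now to the calculation, one question at a time. The path runs in one stage, and the saddle point has a single imaginary frequency of 495i cm-1. In that mode, C3-N7 makes up 57% of the stretching of the two breaking bonds in the imaginary mode, and N9-C6 makes up 42% of the stretching of the two breaking bonds in the imaginary mode.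

Let us take the lengths of the two breaking bonds in turn. The optimised structures have C3-N7 at 1.52 Å at the reactant end of the path, and then C3-N7 at 1.87 Å at the transition state. The forecast of 2.05 Å for C3-N7 came out 0.18 Å too long.

For the other breaking bond, the computed path has N9-C6 at 1.51 Å at the reactant end of the path, and then N9-C6 at 1.76 Å at the transition state. The forecast of 2.15 Å for N9-C6 came out 0.39 Å too long. The guess that C3-N7 would stay a little shorter than N9-C6 did not hold: at the transition state C3-N7 is the longer bond.

Next comes the look of the saddle point. By bond order is meant the Wiberg bond order in the IAO basis, by charge the IAO charge, at B3LYP-D3(BJ)/def2-SVP. The saddle point has C3-N7 with a bond order of 0.56 at the transition state and N9-C6 with a bond order of 0.62. Within the ring, the same structure has C3-C4 with a bond order of 1.24, C6-N1 with a bond order of 1.25 and N1-C4 with a bond order of 1.59. Between the departing nitrogens lies N7-N9 with a bond order of 2.33. Put as progress, C3-N7 has made 40% of its change in bond order, and N9-C6 has made 34% of its change in bond order. The calculation also assigns a synchronicity of 0.92 at the transition state. On average the two breaking bonds stand at 37% of their change in bond order at the transition state. The blind forecast that the transition state would be early holds: the saddle point is early.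

That leaves the energies. Unless the sentence names something else, read every energy as electronic energy at ωB97M-V/def2-TZVP on geometries from B3LYP-D3(BJ)/def2-SVP in the gas phase and every barrier as measured from the minimum at the reactant end of the path. Across the whole step stands a -36.7 kcal/mol reaction energy at ωB97M-V/def2-TZVP//B3LYP-D3(BJ)/def2-SVP in the gas phase, in electronic energy, between the minima at the two ends of the path. The climb to the saddle point comes out as a barrier of 9.7 kcal/mol at ωB97M-V/def2-TZVP//B3LYP-D3(BJ)/def2-SVP in the gas phase, in electronic energy, above the minimum at the reactant end of the path. The blind forecast of 24.0 kcal/mol for the barrier in electronic energy above the minimum at the reactant end of the path at ωB97M-V/def2-TZVP//B3LYP-D3(BJ)/def2-SVP in the gas phase came out 14.3 kcal/mol too high.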